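Which bonds between the labelled atoms have to be made and broken in `COC(=O)[C:8]1=[C:6](c2ccccc2)[N:2](C)[C:9](=[O:3])[C:4]1=[O:10]>>COC(=O)[C:8](/[C:6](c1ccccc1)=[N:2]/C)=[C:4]=[O:10].[C-:9]#[O+:3]`? As drawn, from left to right, this step is a loss of carbon monoxide from a pyrrole-2,3-dione to an imidoylketene.

Take the left side, `COC(=O)[C:8]1=[C:6](c2ccccc2)[N:2](C)[C:9](=[O:3])[C:4]1=[O:10]`. What do you see? There is a five-membered ring of N2, C9, C4, C8 and C6, and the one double bond between ring atoms is C8-C6. N2 bears a methyl group and is bonded to C6 and C9. C6 bears a phenyl group. C8 bears the methyl ester group. C9 and C4 are neighbouring ring carbonyl carbons: C9 holds O3 and C4 holds O10, each by a double bond as drawn.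

Now count the bonds that have to go. Two break, N2-C9 and C9-C4, and both of them are at C9. How many form? None: every pair of atoms that changes is already bonded in the reactant.

Where do C9 and O3 end up? They leave the ring as a separate molecule, carbon monoxide, `[C-:9]#[O+:3]`. C9-O3 rises to a triple bond, with a formal negative charge on C9 and a formal positive charge on O3.

And what remains? The ring is gone, and an open chain stands in its place, `C/[N:2]=[C:6](/[C:8](=[C:4]=[O:10])C(=O)OC)c1ccccc1`. N2-C6 rises to a double bond, and N2 keeps its methyl group. C8-C6 drops to a single bond, and C6 keeps its phenyl group. C4-C8 rises to a double bond, and C4 now bears two double bonds, one to C8 and one to O10: this is the ketene end of the chain.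

On geometries from B3LYP-D3(BJ)/def2-SVP throughout: electronic energies in the gas phase, with barriers from the reactant at its lowest located minimum. This step's barrier is 46.0 kcal/mol at B3LYP-D3(BJ)/def2-SVP and 43.0 kcal/mol at ωB97M-V/def2-TZVP: it moves by -3.0 kcal/mol. For that change the class's median is -2.7 kcal/mol over 125 steps computed alike; eight of ten lie between -3.6 kcal/mol and -1.7 kcal/mol; this step lies inside that span. Add the class's median to a barrier at B3LYP-D3(BJ)/def2-SVP: in eight of ten or more of these steps the sum lay within 1.0 kcal/mol of the barrier at ωB97M-V/def2-TZVP; on a next step of the class allow for as much. For this step the sum is 43.3 kcal/mol and the barrier at ωB97M-V/def2-TZVP 43.0 kcal/mol: 0.3 kcal/mol apart, within the allowance; taken as it is, the barrier at B3LYP-D3(BJ)/def2-SVP misses that at ωB97M-V/def2-TZVP by 3.0 kcal/mol; this step is one of the 125 steps counted.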